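Bonds to make and break, then, in this step: `C=[C:4](N)[C:1](=O)[N:6]=[C:9](C)[CH3:5]>>C[C:9]([N:6]=[C:1]=O)=[CH2:5].C=[CH:4]N`. Read it with me. C4-H5 forms, and two bonds break, C5-H5 and C1-C4. What else changes? C5-C9 rises to a double bond, C9-N6 drops to a single bond, and C1-N6 rises to a double bond.

Now trace the atoms on the drawing. H5 starts on C5, one of the two methyl carbons on C9, and it ends on C4, the carbon that bears the amino group and the methylene end. C4 starts out bonded to the carbonyl carbon C1, and that link is gone in the products. What do you get? One molecule becomes two. In one of them, C1 stands between N6 and its oxygen with a double bond to each, and C9 carries a methyl group and the methylene end C5. In the other, C4 carries the former H5, its amino group and its methylene. At the saddle point, the reacting atoms C4, H5, C5, C9, N6 and C1 form a ring of six atoms.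

Three questions stay open. How high is the barrier? How far does that number differ from level to level? And what is the energy between the two ends of the path? For these you need a convention: the level is B3LYP-D3(BJ)/def2-SVP in the gas phase and the energies are given in electronic energy, unless something else is named; a barrier is counted from the minimum at the reactant end of the path. The saddle point and the minima on both sides were optimised at B3LYP-D3(BJ)/def2-SVP, and each other level here is a single point on those geometries.

Your reference is a barrier of 61.3 kcal/mol in electronic energy above the minimum at the reactant end of the path at B3LYP-D3(BJ)/def2-SVP in the gas phase. What do the other levels give? The first single point brings a barrier of 63.2 kcal/mol in electronic energy above the minimum at the reactant end of the path at B3LYP/def2-SVP//B3LYP-D3(BJ)/def2-SVP in the gas phase. The second brings a barrier of 66.2 kcal/mol in electronic energy above the minimum at the reactant end of the path at M06-2X/def2-TZVP//B3LYP-D3(BJ)/def2-SVP in the gas phase. The third brings a barrier of 67.5 kcal/mol in electronic energy above the minimum at the reactant end of the path at ωB97M-V/def2-TZVP//B3LYP-D3(BJ)/def2-SVP in the gas phase.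

Now the reaction energies, in the same order. Here your reference is a reaction energy of 13.1 kcal/mol in electronic energy between the minima at the two ends of the path at B3LYP-D3(BJ)/def2-SVP in the gas phase. The first single point brings a reaction energy of 12.5 kcal/mol in electronic energy between the minima at the two ends of the path at B3LYP/def2-SVP//B3LYP-D3(BJ)/def2-SVP in the gas phase. The second brings a reaction energy of 12.9 kcal/mol in electronic energy between the minima at the two ends of the path at M06-2X/def2-TZVP//B3LYP-D3(BJ)/def2-SVP in the gas phase. The third brings a reaction energy of 15.3 kcal/mol in electronic energy between the minima at the two ends of the path at ωB97M-V/def2-TZVP//B3LYP-D3(BJ)/def2-SVP in the gas phase.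

How far does each barrier stand from your reference? Keep the order you have just used. Going from B3LYP-D3(BJ)/def2-SVP to B3LYP/def2-SVP//B3LYP-D3(BJ)/def2-SVP, in electronic energy in the gas phase, raises the barrier, counted from the minimum at the reactant end of the path, by 1.9 kcal/mol. Turn to the second single point: going from B3LYP-D3(BJ)/def2-SVP to M06-2X/def2-TZVP//B3LYP-D3(BJ)/def2-SVP, in electronic energy in the gas phase, raises the barrier, counted from the minimum at the reactant end of the path, by 5.0 kcal/mol. And for the third, going from B3LYP-D3(BJ)/def2-SVP to ωB97M-V/def2-TZVP//B3LYP-D3(BJ)/def2-SVP, in electronic energy in the gas phase, raises the barrier, counted from the minimum at the reactant end of the path, by 6.2 kcal/mol.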